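`O=[c:3]1[o:7][c:9](-c2ccc(Cl)cc2)[n:1][s:6]1`

A para-chlorophenyl group sits on C9 and an exocyclic oxygen on C3, the two carbons of the reacting ring in `O=[c:3]1[o:7][c:9](-c2ccc(Cl)cc2)[n:1][s:6]1>>O=[C:3]=[O:7].Clc1ccc([C:9]#[N+:1][S-:6])cc1`. As drawn, from left to right, this step is a loss of carbon dioxide from a 1,3,4-oxathiazol-2-one to a nitrile sulfide. The reactant, `O=[c:3]1[o:7][c:9](-c2ccc(Cl)cc2)[n:1][s:6]1`, is a single five-membered heterocycle with one oxygen, one sulfur, one nitrogen and two carbons in the ring. Within that ring, O7 bridges C3 and C9, S6 bridges C3 and N1, and N1 is bonded to C9. The product side holds two separate molecules: carbon dioxide, `O=[C:3]=[O:7]`, and the nitrile sulfide `[S-:6][N+:1]#[C:9]c1ccc(Cl)cc1`. Two ring bonds break, C9-O7 and S6-C3, and no bond forms between atoms that are unbonded in the reactant. Carbon dioxide consists of C3, O7 and the exocyclic oxygen, with C3 at the centre and a double bond to each oxygen. C9, N1 and S6 form an open chain in the nitrile sulfide, with C9-N1 drawn as a triple bond and S6 as the terminal atom, bonded to N1 alone. The drawing places a formal positive charge on N1 and a formal negative charge on S6; the reactant and carbon dioxide carry no formal charges. Reaction energies are differences between the separate, relaxed molecules of the two sides; the two levels differ in how the energy is computed, not in the structures: the geometries are those of B3LYP-D3(BJ)/def2-SVP; the comparison is of electronic energies in the gas phase. This step's reaction energy reads 10.0 kcal/mol at B3LYP/def2-SVP and 14.8 kcal/mol at B3LYP-D3(BJ)/def2-SVP; that is a shift of +4.8 kcal/mol. Over 261 counted steps of this class, the shift has its median at +4.8 kcal/mol; +4.5 kcal/mol to +5.3 kcal/mol holds eight of ten; this step is among those counted and lies inside that span. For a further step of this class, the estimate of the reaction energy at B3LYP-D3(BJ)/def2-SVP is the value at B3LYP/def2-SVP plus 4.8 kcal/mol; 0.5 kcal/mol is the margin, that span's farthest reach from its median; such a margin covers the move from one level to the other and says nothing of the error left at the second. On this step 10.0 kcal/mol plus 4.8 kcal/mol gives 14.8 kcal/mol, which is the value computed at B3LYP-D3(BJ)/def2-SVP to the tenth.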